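Reading the groups off the drawing, `Fc1cc(F)cc([C@@H:9]2[CH2:3][CH:5]=[N:1]2)c1>>Fc1cc(F)cc(/[CH:9]=[N:1]/[CH:5]=[CH2:3])c1`: on the left, C9 carries one hydrogen and a phenyl ring with a fluorine at each meta position. As drawn, from left to right, this step is a four-electron ring opening of a 1-azetine.

The reactant is a neutral molecule with a ring of four atoms, C9, C3, C5 and N1, and that ring holds one double bond, between C5 and N1. Going round it: C9 is bonded to both C3 and N1, and it is the one stereocentre, drawn with a defined configuration. C3 is a methylene carbon with two hydrogens, sitting between C9 and C5. C5 bears one hydrogen. N1 bears no hydrogen and no substituent, only its two ring bonds. Neither fluorine stands on a reacting atom, and the two ortho carbons of the phenyl ring carry hydrogen. No formal charge appears on either side of the drawing.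

Now the bonds between the labelled atoms. Four of them change, and all four are ring bonds of the reactant. C3-C9 breaks. That opens the ring. C3-C5 rises to a double bond. N1-C9 rises to a double bond as well. C5-N1 drops to a single bond. No hydrogen changes its atom, and the phenyl ring stays attached to C9.

The product `[CH2:3]=[CH:5]/[N:1]=[CH:9]/c1cc(F)cc(F)c1` is an open chain with two double bonds, linked through N1, and the one at C9 is drawn with the phenyl ring and C5 trans across it. C3 is now a terminal methylene, C5 bears its one hydrogen, N1 still has no substituent of its own, and C9 bears hydrogen and the phenyl ring but has stopped being a stereocentre.

In this class one molecule passes through the saddle point; level, geometries and harmonic frequencies: B3LYP-D3(BJ)/def2-SVP; an ideal gas, 298.15 K, 1 atm; barriers count from the reactant at its lowest located minimum. Added here are the changes in zero-point energy and thermal enthalpy and the entropy term, which is minus the temperature times the change in entropy. 26.6 kcal/mol in electronic energy, 25.5 kcal/mol in free energy: a correction of -1.1 kcal/mol. In the 329 reactions counted for this class the median correction is -1.6 kcal/mol, four in five from -2.4 kcal/mol to -1.1 kcal/mol; here it lies at the upper end of that range. Among these reactions a correction of -1.6 kcal/mol brought the electronic barrier to the one in free energy, within a margin of 0.8 kcal/mol, in at least four cases in five. What the median correction gives here, 25.0 kcal/mol, misses the computed 25.5 kcal/mol by 0.5 kcal/mol: inside the margin.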